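`C[Se@:4](=[O:6])[CH2:5]/[CH:8]=[CH:3]/c1ccc(C(F)(F)F)cc1`

Reading the drawing from the reacting atoms outward: selenium, Se4, carries a methyl group, the oxygen O6 and the methylene carbon C5; C5 is joined to C8, C8 is joined to C3 by a double bond drawn trans, and C3 carries a phenyl ring with a trifluoromethyl group para to the point of attachment: `C[Se@:4](=[O:6])[CH2:5]/[CH:8]=[CH:3]/c1ccc(C(F)(F)F)cc1>>C[Se:4][O:6][C@H:3](c1ccc(C(F)(F)F)cc1)[CH:8]=[CH2:5]`. The step drawn here, read from left to right, is a [2,3]-sigmatropic rearrangement of an allylic sulfoxide or selenoxide (the Mislow-Evans type).

Left side: one molecule, an allylic methyl selenoxide, with a stereo mark at Se4 and the allyl chain bound to selenium through C5. Right side: one molecule again, a selenenate ester of an allylic alcohol, where O6 links the methyl-bearing selenium to C3. The new bond is C3-O6, between the selenium-bound oxygen and the aryl-bearing carbon. C5-Se4 is gone, and C5 is now the terminal methylene carbon of a vinyl group. C8-C5 rises to a double bond. C3-C8 drops to a single bond. Se4-O6 also drops to a single bond, and selenium in the product has just two drawn bonds, one to the methyl carbon and one to O6. At the transition state, the reacting atoms Se4, O6, C3, C8 and C5 form a ring of five atoms. On the product side, C3 bears a hydrogen, the aryl ring, O6 and the vinyl carbon C8, four different groups, and the drawing gives it a stereo mark.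

The energies are electronic, in the gas phase; reaction energies are differences between the reactant and the product, each at its lowest located minimum; one set of geometries, optimised at B3LYP-D3(BJ)/def2-SVP, serves both levels. From B3LYP-D3(BJ)/def2-SVP to ωB97M-V/def2-TZVP this step's reaction energy goes from -13.8 kcal/mol to -12.6 kcal/mol; that is a shift of +1.2 kcal/mol. Over 139 counted steps of this class, the same change of level shifts the reaction energy by +8.8 kcal/mol in the median, by +2.1 kcal/mol to +10.7 kcal/mol in eight of ten; this step is among those counted and lies under that span. As to a further step of the class, add 8.8 kcal/mol to its reaction energy at B3LYP-D3(BJ)/def2-SVP to estimate the one at ωB97M-V/def2-TZVP, give or take 6.7 kcal/mol, that span's farthest reach from its median; the margin is on the shift between the two levels alone, not on how accurate either level is. For this step the rule yields -13.8 kcal/mol plus 8.8 kcal/mol, that is -5.0 kcal/mol, against -12.6 kcal/mol at ωB97M-V/def2-TZVP; 7.6 kcal/mol apart, outside the margin.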